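Student: Which bonds have to be made and broken in `[CH:9]#[N+:5][CH2-:4].C[CH:1]=[O:2]>>C[C@H:1]1[CH:9]=[N:5][CH2:4][O:2]1`?

Tutor: Two bonds have to be made, C9-C1 and C4-O2. As drawn, from left to right, this step is a 1,3-dipolar cycloaddition of a nitrile ylide to a carbonyl group. On the left stands the nitrile ylide `[CH:9]#[N+:5][CH2-:4]`, a chain of three heavy atoms with C9 at one end and C4 at the other; its formal charges are plus on N5 and minus on C4. Its partner is acetaldehyde, `C[CH:1]=[O:2]`, with C1-O2 as its double bond. A methyl group sits on C1, one hydrogen on C9 and two hydrogens on C4. The right side is a single molecule, `C[C@H:1]1[CH:9]=[N:5][CH2:4][O:2]1`, a five-membered ring with one oxygen and one nitrogen and no formal charges. No bond is gone outright: C1-O2 drops to a single bond, and the carbon-nitrogen triple bond of the ylide is drawn as a double bond in the ring. C1 is now a stereocentre, drawn with one configuration.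

The class is one in which two molecules become one; the two reaction energies told here are taken between the separate, relaxed molecules of the two sides, as the product side's energy less the reactant side's; geometries, harmonic frequencies and energies are all computed at B3LYP-D3(BJ)/def2-SVP in the gas phase; free energies are for ideal gases at 298.15 K, each species at 1 atm. The electronic reaction energy of this step, -54.5 kcal/mol, becomes -35.5 kcal/mol in free energy: the correction amounts to +19.0 kcal/mol. +14.0 kcal/mol is the entropy term by itself: two freely moving molecules have become one, which trades translation and rotation for vibration; beside the entropy term stands +5.0 kcal/mol of zero-point energy and thermal enthalpy. Taking every class together, over 22,021 computed steps in which two molecules become one, none larger than 28 non-hydrogen atoms, the middle one of the corrections is +18.1 kcal/mol; four in five stay between +16.1 kcal/mol and +19.7 kcal/mol; for a step whose class is not counted, that gives: electronic reaction energy plus 18.1 kcal/mol, margin 2.0 kcal/mol. That margin comes from the classes counted, most of them cycloadditions, and does not hold for every class: many steps that join two molecules add only about 15 kcal/mol. In this class by itself 51 steps are counted: a median correction of +19.9 kcal/mol, with four in five from +18.4 kcal/mol to +20.6 kcal/mol; this step's own correction lies inside that range. On a further step of the class the estimate of the reaction energy in free energy is its electronic reaction energy plus 19.9 kcal/mol, give or take 1.5 kcal/mol, that range's farthest reach from its median; it is the correction's spread that the margin measures: how accurate the reaction energy is at this level is another matter. For this step the coarser estimate is -36.4 kcal/mol, the computed value -35.5 kcal/mol: 0.9 kcal/mol away, inside the coarser rule's margin of 2.0 kcal/mol. The class's rule, worked likewise: -54.5 kcal/mol plus 19.9 kcal/mol gives -34.6 kcal/mol, 0.9 kcal/mol from the computed -35.5 kcal/mol, inside the class's margin of 1.5 kcal/mol; here the two rules come equally near.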